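Bonds to deal with in `CNC(=O)[C@H]1C[C@H:9]2[CH:4]=[C:3](C(=O)OC)[C@@H:1]1[O:6][C:8]2=O>>CNC(=O)[C@H]1C[CH:9]=[CH:4][C:3](C(=O)OC)=[CH:1]1.O=[C:8]=[O:6]`: C9-C8 and C1-O6 break, and no bond forms between atoms that start apart. The reactant is a single molecule built on a six-membered carbon ring. That ring has one carbon-carbon double bond and carries two side groups, a methyl ester and a methylamide. C1 carries O6, O6 is bonded to the carbonyl carbon C8, and C8 is bonded to C9, which gives a cyclic ester link between C1 and C9. C3 and C4 connect C1 to C9 along the ring, and C4-C3 is the double bond as drawn. The methyl ester group sits on C3, next to C1. The ring carbon on the other side of C1 is unlabelled and holds the methylamide group and one hydrogen; a methylene joins it to C9. C1, C4 and C9 each have one hydrogen. At the ring, C9-C4 rises to a double bond, C3-C1 rises to a double bond, and C4-C3 drops to a single bond. The ring now has two double bonds, and C1 and C9 each have only carbon neighbours and a hydrogen. O6-C8 rises to a double bond, and C8, bearing its two oxygens, departs as carbon dioxide.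

57 reactions that we have computed ourselves make up a card (the numbers of one class's reactions, counted together) of this reaction's class: each is, as drawn, a retro-Diels-Alder loss of carbon dioxide from the bicyclic adduct of a 2-pyrone and an alkene; these reactions all start from the adduct of 2-pyrone, methyl 2-pyrone-3-carboxylate or methyl 2-pyrone-5-carboxylate, and a monosubstituted alkene. The level is ωB97M-V/def2-TZVP//B3LYP-D3(BJ)/def2-SVP in the gas phase, the energies are electronic, and a barrier counts from the minimum at the reactant end of the path. From 35.9 kcal/mol to 39.8 kcal/mol run the middle eight tenths of the card's barriers; the median of all is 38.5 kcal/mol. For a member left out, the estimate by the others' median lies 1.1 kcal/mol from its calculated barrier on the mean; it comes within two kcal/mol for 81% of the members. The estimate for this reaction is 38.4 kcal/mol: the median of the members beside it. This reaction's own calculation finds a barrier of 40.1 kcal/mol. Of the card's barriers eight in ten fill a range, and this one lies over its upper end. The estimate stands 1.7 kcal/mol too low, which is larger than the 1.1 kcal/mol that the card errs by on the mean. At the saddle point, in eight of ten of the card's reactions C9-C8 measures between 1.79 Å and 1.84 Å; the card's estimate is 1.83 Å, the calculated length 1.82 Å; in eight of ten of the card's reactions C1-O6 measures between 2.12 Å and 2.19 Å; the card's estimate is 2.14 Å, the calculated length 2.14 Å.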